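In `C[S:2]c1ccoc1.Clc1ccc([C:6](=[O:9])[O:5][OH:3])cc1>>C[S@:2](c1ccoc1)=[O:3].Clc1ccc([C:6]([OH:9])=[O:5])cc1` the bonds to be made are S2-O3 and H3-O9, and the bonds to be broken are O3-H3 and O3-O5. The step drawn here, read from left to right, is an oxidation of a sulfide or thiophene at sulfur by a peracid. The sulfide is `C[S:2]c1ccoc1`. Its sulfur, S2, carries two groups, a methyl group and a furan ring, which is a five-membered ring of four carbons and one oxygen. One ring carbon lies between the oxygen of that ring and the ring carbon that bears S2. In this molecule S2 has no bond to any oxygen. The peracid is `[O:9]=[C:6]([O:5][OH:3])c1ccc(Cl)cc1`, a benzene ring with a chlorine para to the carbon C6. C6 bears that ring, a double bond to O9 and a single bond to O5. O5 is joined to O3, and O3 bears H3. H3 and O9 thus stand in the same molecule, linked through O3, O5 and C6. Inside the peracid's carboxyl unit, O5-C6 rises to a double bond and C6-O9 drops to a single bond. New in `C[S@@:2](=[O:3])c1ccoc1` is the oxygen on sulfur: S2 now bears O3 beside the methyl group and the furan ring, and it is drawn with one defined configuration, a stereocentre that the sulfide does not have. The second product, `[O:5]=[C:6]([OH:9])c1ccc(Cl)cc1`, is the carboxylic acid, with the former H3 on O9 and with O5 as its carbonyl oxygen. The chlorine and both rings are drawn unchanged on the two sides of the reaction. Geometries from B3LYP-D3(BJ)/def2-SVP; on them electronic energies in the gas phase, barriers from the separated molecules. -3.6 kcal/mol: by so much this step's barrier moves from M06-2X/def2-TZVP, 17.4 kcal/mol, to ωB97M-V/def2-TZVP, 13.8 kcal/mol. That move has a median of -3.1 kcal/mol in its class (56 steps computed alike) and runs from -3.6 kcal/mol to -2.9 kcal/mol in eight of ten: this step lies at the lower edge of that span. A next step of this class computed alike: its barrier at M06-2X/def2-TZVP plus the class's median, give or take 0.5 kcal/mol, is what to expect at ωB97M-V/def2-TZVP: it held in eight of ten or more of these steps. Held against this step: the sum, 14.3 kcal/mol, lies 0.5 kcal/mol from the barrier at ωB97M-V/def2-TZVP, 13.8 kcal/mol: inside the allowance.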